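Student: In the reaction `C[CH3:4].O[C:5](=[C:7]=[NH:6])[CH:9]=[O:1]>>[H]/[N:6]=[C:7](\[C:5](O)=[CH:9]/[OH:1])[CH2:4]C`, what happens to the bonds along the path, and how high is the climb?

Start with the bonds that have to be made and broken. C4-C7 forms, O1-H4 forms, and C4-H4 breaks. The rest you can read from the two drawings. The first partner, `C[CH3:4]`, is a plain hydrocarbon; its carbon C4 carries the hydrogen H4. The second partner, `O[C:5](=[C:7]=[NH:6])[CH:9]=[O:1]`, has a chain in which N6 is doubly bonded to C7, C7 is doubly bonded to C5, and C5 bears a hydroxyl group and the aldehyde carbon C9, whose oxygen is O1. In the product, `[H]/[N:6]=[C:7](\[C:5](O)=[CH:9]/[OH:1])[CH2:4]C`, C4 is attached to C7 and the former H4 sits on O1. Within the chain, C9-O1 drops to a single bond, C5-C9 rises to a double bond, and C5-C7 drops to a single bond. Now trace the atoms that take part: C4, H4, O1, C9, C5, C7 and back to C4. Six of the seven named atoms form a ring at the transition state, and N6 stays outside that ring.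

That leaves several things open. Where on the path does the transition state lie? Does the hydrogen leave C4 and arrive at O1 in one motion, or in two separate events? How high is the barrier?

Two conventions are needed to follow the path. On the bonds, by bond order is meant the Wiberg bond order in the IAO basis, by charge the IAO charge. On the energies, energies are given in electronic energy at B3LYP-D3(BJ)/def2-SVP in the gas phase, unless something else is named, and a barrier is counted from the complex of the two partners.

Now walk from the reactant end. The thing to watch at the opening point is how H4 stands between its old carbon and its new oxygen, and how C4 stands to C7: at 24% of the stretch of the path in which the bonds change the electronic energy at B3LYP-D3(BJ)/def2-SVP in the gas phase is 30.4 kcal/mol above the complex of the two partners, with C4-C7 at 2.33 Å (bond order 0.10), O1-H4 at 1.73 Å (0.07), C4-H4 at 1.11 Å (0.80).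

Next comes the top of the path. As for its place, the transition state comes at 50% of the stretch of the path in which the bonds change. At that summit the calculation gives a barrier of 44.0 kcal/mol in electronic energy above the complex of the two partners at B3LYP-D3(BJ)/def2-SVP in the gas phase. A single-point energy on the same geometry yields a barrier of 47.9 kcal/mol in electronic energy above the complex of the two partners at ωB97M-V/def2-TZVP//B3LYP-D3(BJ)/def2-SVP in the gas phase.

Beyond the summit, look at the same three contacts again, and ask which atom now holds the hydrogen and what the carbon-carbon distance has become: at 76% of the stretch of the path in which the bonds change the electronic energy at B3LYP-D3(BJ)/def2-SVP in the gas phase is 19.2 kcal/mol above the complex of the two partners, with C4-C7 at 1.96 Å (bond order 0.77), O1-H4 at 0.98 Å (0.75), C4-H4 at 1.72 Å (0.08).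

Set the two points side by side yourself, bond by bond, and read the lengths and the bond orders across them.

One question remains, the one about the transfer of H4 from carbon to oxygen. On that, the computed path is clear: along the path C4-H4 and O1-H4 change together.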